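In `c1ccc([C:2]#[N+:8][S-:9])cc1.c1coc([C:7]#[CH:1])n1>>c1ccc(-[c:2]2[n:8][s:9][cH:1][c:7]2-c2ncco2)cc1`, a phenyl ring sits on C2 of one reactant and an oxazole ring sits on C7 of the other. As drawn, from left to right, this step is a 1,3-dipolar cycloaddition of a nitrile sulfide to an alkyne.

The nitrile sulfide is `[S-:9][N+:8]#[C:2]c1ccccc1`. Its C2 carries the phenyl ring and is drawn with a triple bond to N8, which bears the formal plus charge. N8 is joined to S9, which bears the formal minus charge and has no other partner. The alkyne is `[CH:1]#[C:7]c1ncco1`, with a triple bond between C7 and C1. C7 is attached to the oxazole carbon that stands between the ring oxygen and the ring nitrogen. C1 is the open end of the alkyne and carries one hydrogen. Two bonds form: C2-C7 joins the carbon of the nitrile sulfide to the substituted alkyne carbon, and S9-C1 joins the sulfur to the open end of the alkyne. The product, `c1ccc(-[c:2]2[n:8][s:9][cH:1][c:7]2-c2ncco2)cc1`, has a five-membered ring that runs from C2 to N8, S9, C1 and C7, and back to C2. C2-N8 and C7-C1, each drawn triple in its reactant, are ring bonds in this product. The phenyl ring and the oxazole ring stand on neighbouring ring atoms, C2 and C7, and the hydrogen on C1 stands next to S9.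

A solvent model enters by single points alone, on the geometries optimised in the gas phase; the level is B3LYP-D3(BJ)/def2-SVP throughout, and the kind of energy is electronic; the zero of every barrier is the separated molecules. This step's barrier is 4.5 kcal/mol in the gas phase and 5.9 kcal/mol in a conductor-like polarizable continuum model of toluene; that makes a shift of +1.4 kcal/mol. With 413 steps of this class counted, the barrier shifts by a median of +1.3 kcal/mol, in eight of ten steps by +1.0 kcal/mol to +2.0 kcal/mol; this step belongs to those counted and lies within that span. With a further step of the class in view, the estimate of the barrier in the conductor-like model of toluene is the value in the gas phase plus 1.3 kcal/mol, plus or minus 0.7 kcal/mol, the span's greatest distance from the median; the margin is as wide as the shift scatters in the class and says nothing of a model's accuracy; the margin of this class is larger than half of its median shift (0.7 kcal/mol against 1.3 kcal/mol): in eight of ten counted steps the barrier shifts the same way, by +1.0 kcal/mol at one end and +2.0 kcal/mol at the other. Worked through for this step, 4.5 kcal/mol plus 1.3 kcal/mol equals 5.8 kcal/mol, beside 5.9 kcal/mol computed in the conductor-like model of toluene; the gap, 0.1 kcal/mol, lies inside the margin; the barrier in the gas phase, left as it is, lies 1.4 kcal/mol from the value computed in the conductor-like model of toluene.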